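The forecaster reasoned from `c1(ccccc1)-n1[n:5]cc(SC)c(Cl)c1=O.c1([CH2:7][Br:2])ccc(F)cc1>>S(C)c1c[n+:5]([CH2:7]c2ccc(cc2)F)n(c(c1Cl)=O)-c1ccccc1.[Br-:2]` that N5 would use its in-plane lone pair to attack C7 from the back as bromide left. What happens here is a substitution of halide by the ring nitrogen of a pyridine-type ring. The substrate has a six-membered ring with two adjacent nitrogens. The ring also carries a carbonyl, a chlorine and a methylthio group, and a phenyl group sits on the nitrogen next to N5. In the fluorobenzyl bromide, C7 is a methylene group between the ring and Br2. N5-C7 forms and C7-Br2 breaks. In the product N5 bears a formal positive charge, and bromide stands apart as an anion.

The forecaster reasoned that two neutral partners must separate charge here; it judged this the hardest form of the step. The forecaster judged N5 a poor nucleophile in an electron-poor ring, and it argued that the carbonyl and the chlorine would withdraw density. The methylthio group should give back only part of that density. All of this should push the barrier up. Against this, the forecaster reasoned that the benzylic carbon would help; it expected the attached benzene ring to support a cation-like carbon at the transition state. Bromide should also be a good leaving group. The forecaster reasoned that a weak nucleophile would call for a stretched C7-Br2 bond. It expected the forming N5-C7 bond to stay long because the benzylic centre would be loose.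

Now for the calculation. Energies are gas-phase free energy (low modes after Grimme, 298 K, 1 atm), counted from the complex of the two partners, save where noted. Geometries and energies are those of a neural network potential, OrbMol v2.

How high is the step? The computation returns a barrier of 39.8 kcal/mol. The blind forecast of 31.0 kcal/mol for the barrier lay 8.8 kcal/mol too low. The barrier rests on one initial conformer.

Next comes the state of the two bonds at the saddle point. GFN2-xTB provided the Wiberg bond orders and the charges. The optimised saddle point carries a bond order of 0.48 for N5-C7 at the saddle beside a bond order of 0.30 for C7-Br2. Across the two partners, the substrate has given up charge at the saddle point, and the fluorobenzyl bromide has taken up charge at the transition state.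

Now the distances, one bond at a time, beginning with the bond to the ring nitrogen. The product side shows N5-C7 measuring 1.48 Å at the end of the path, and the saddle point shows an N5-C7 length of 1.84 Å at the transition state. The forecast of 2.00 Å for N5-C7 turned out 0.16 Å too long.

On the bromide side, the reactant side shows C7-Br2 measuring 1.96 Å at the reactant end, and the saddle point shows a C7-Br2 length of 2.73 Å at the saddle. The guess of 2.50 Å for C7-Br2 ended up 0.23 Å too short. The potential was fitted to ωB97M-V with def2-TZVPD.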